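In `O=[C:5]1[CH2:6][C@:4](c2ccc(Br)cc2)(C(F)(F)F)[O:2]1>>O=[C:5]=[O:2].FC(F)(F)[C:4](c1ccc(Br)cc1)=[CH2:6]`, four bonds are at stake: C6-C5 and C4-O2 break, and C6-C4 and O2-C5 each rise to a double bond. The step drawn here, read from left to right, is a loss of carbon dioxide from a beta-lactone ([2+2] cycloreversion to an alkene).

What is the starting molecule? It is `O=[C:5]1[CH2:6][C@:4](c2ccc(Br)cc2)(C(F)(F)F)[O:2]1`, with a ring of four atoms: O2, C5, C6 and C4. C5 is the carbonyl carbon. Besides its ring bonds to O2 and C6, it holds a double bond to an oxygen outside the ring, and that oxygen carries no label. C6 is a methylene group between C5 and C4.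

What sits at C4? This carbon has four different partners and no hydrogen: O2 and C6 in the ring, and outside it a trifluoromethyl group and a phenyl ring with bromine in the para position. As drawn, C4 is a stereocentre. Both of the ring's substituents stand on this one atom.

How do the changing bonds lie in the ring? All four ring bonds are on the list of changes. The two that break, C6-C5 and C4-O2, lie opposite each other, so the ring comes apart into two molecules. The two that remain, C6-C4 and O2-C5, are the ones that rise to double bonds.

What is new in the products? In carbon dioxide, `O=[C:5]=[O:2]`, C5 bears two double bonds to oxygen, one of them to O2. In the alkene, `[CH2:6]=[C:4](c1ccc(Br)cc1)C(F)(F)F`, C6-C4 is the new double bond: C4 bears the trifluoromethyl group and the bromine-substituted phenyl ring, and C6 is a terminal methylene group.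

Both barriers are electronic energies in the gas phase, counted from the reactant at its lowest located minimum, on geometries from B3LYP-D3(BJ)/def2-SVP.

At B3LYP/def2-SVP this step's barrier is 38.7 kcal/mol, at B3LYP-D3(BJ)/def2-SVP 38.0 kcal/mol: a move by -0.7 kcal/mol. The 167 steps of its class computed alike show -0.8 kcal/mol in the median for that change, eight of ten between -1.3 kcal/mol and -0.5 kcal/mol: this step lies inside that span. What to allow for on a next step of this class computed alike: 0.5 kcal/mol around the barrier at B3LYP/def2-SVP with the class's median added, as in eight of ten or more of these steps. For this step the sum is 37.9 kcal/mol and the barrier at B3LYP-D3(BJ)/def2-SVP 38.0 kcal/mol: 0.1 kcal/mol apart, within the allowance; without the median added the miss is 0.7 kcal/mol; this step is one of the 167 steps counted.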